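`CCC[C:2](c1cc(C(C)(C)C)c2c(c1)[C@](C)(CC)CO2)=[O:1].[IrH+:4]<-1<-2<-3<-45(<-[c]6(C)[c]1([c]4(C)[c]3([c-]62C)C)C)<-[NH2:5]CC[N:6]5S(C)(=O)=O`

Our organic partner is a ketone, and in the drawing it is bound to nothing on the metal: carbonyl carbon C2 holds O1, a propyl chain and a benzene ring. That benzene ring carries a tert-butyl group and a fused ring that holds an oxygen and a carbon bearing methyl and ethyl. Here is the whole step on the board: `CCC[C:2](c1cc(C(C)(C)C)c2c(c1)[C@](C)(CC)CO2)=[O:1].[IrH+:4]<-1<-2<-3<-45(<-[c]6(C)[c]1([c]4(C)[c]3([c-]62C)C)C)<-[NH2:5]CC[N:6]5S(C)(=O)=O>>CCC[C@H:2](c1cc(C(C)(C)C)c2c(c1)[C@](C)(CC)CO2)[OH:1].[Ir+:4]<-1<-2<-3<-45([NH:5]CC[N:6]5S(=O)(C)=O)<-[c-]5([c]1([c]4([c]2(C)[c]53C)C)C)C`.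

OrbMol v2 (a neural network potential) supplied both energies and geometries. Now we turn to the metal. The ligands on Ir4 at the start include pentamethylcyclopentadienyl and a mesylated ethylenediamine. The carbon ring carries a methyl on each of its atoms, an ethylene bridge links N5 and N6, and N6 carries the sulfonyl group. Ir4 also holds H4, and N5 holds H5. The whole is neutral, as the charges drawn on the metal and on its ring cancel. As the drawing has it, C2-H4 and O1-H5 form, and Ir4-H4 and N5-H5 break. As drawn, the step is a transfer of two hydrogens, one from iridium and one from nitrogen, to a carbonyl group. At the end we read a secondary alcohol with a defined configuration at C2, and the metal keeps its ring and its diamine. The two drawn molecules make up one complex at the start and at the end.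

The drawing leaves us some questions. Do the hydride and the proton leave their posts in step? How far along is the carbonyl group at the transition state, and what do the bonds from the metal to its nitrogens do along the way?

Ir4-H4 is 1.59 Å at the start and 1.91 Å at the transition state, and N5-H5 is 1.02 Å at the start and 1.16 Å at the saddle. The hydride still bridges metal and carbon at the saddle point, nearer to carbon, while the proton is on the move. The angle Ir4-H4-C2 measures 153° at the saddle. The saddle-point length of O1-H5 is left out, as the method fixes it less well. C2-H4 goes from 1.23 Å in the transition structure to 1.10 Å at the end, and at the end O1-H5 comes to 0.98 Å. O1-C2 is 1.22 Å at the start, 1.33 Å at the saddle point and 1.42 Å at the end. Ir4-N5 moves from 2.15 Å through 2.09 Å in the transition structure to 1.99 Å, and Ir4-N6 is 2.12 Å at the start, 2.07 Å at the saddle and 2.00 Å at the end.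

OrbMol v2 imitates ωB97M-V/def2-TZVPD; a small network taught at this level on similar steps corrected the electronic energies. What does all this cost us, then, on the climb and at the finish? Values are gas-phase electronic energy, measured from the first minimum. The climb takes us to a saddle point 19.2 kcal/mol above the start. The start is one located arrangement of the partners, in one conformer, which need not be the lowest. The second minimum sits 6.2 kcal/mol above the first, leaving an activation barrier of 13.0 kcal/mol for the way back. The electronic energies contain no zero-point energy, while a hydrogen moves in this step.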